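Let us start with what is on the board: `C/[N+:2]([O-:9])=[CH:3]/c1ccccc1Cl` and `C[C:6]#[C:1]C(F)(F)F`. In the left-hand molecule, N2 carries a methyl group and a formal positive charge, O9 carries a formal negative charge, and a double bond joins N2 to C3. C3 itself bears one hydrogen and an ortho-chlorophenyl ring. In the right-hand molecule, a triple bond joins C6 and C1. C6 bears a methyl group, and C1 bears the trifluoromethyl group.

Two new bonds must form, and the ring they close has five atoms: N2, O9, C3 and the two alkyne carbons. O9 has to reach one alkyne carbon and C3 the other, and we can draw that in two ways. Path 1 is `C/[N+:2]([O-:9])=[CH:3]/c1ccccc1Cl.C[C:6]#[C:1]C(F)(F)F>>C[N:2]1[O:9][C:1](C(F)(F)F)=[C:6](C)[C@@H:3]1c1ccccc1Cl`. Here C3-C6 forms and O9-C1 forms, with the trifluoromethyl group ending up on the ring carbon bound to O9. Path 2 is `C/[N+:2]([O-:9])=[CH:3]/c1ccccc1Cl.C[C:6]#[C:1]C(F)(F)F>>C[N:2]1[O:9][C:6](C)=[C:1](C(F)(F)F)[C@@H:3]1c1ccccc1Cl`. Here C3-C1 forms and O9-C6 forms, with the trifluoromethyl group ending up on the ring carbon bound to C3. On both paths C3-N2 drops to a single bond, and C1-C6 drops to a double bond.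

What would one say from these drawings alone? The forecaster reasoned that the trifluoromethyl group would draw density out of the triple bond, and that this pull alone would point to path 2. It argued that the methyl group on C6 would dampen that pull. The forecaster expected that the trifluoromethyl group and the ortho-chlorophenyl ring would get in each other's way on the neighbouring ring carbons of path 2. On path 1 the trifluoromethyl group should sit beside the small oxygen atom, and the aryl ring should face only the methyl group. The forecaster judged that this would outweigh the electronic preference for path 2, and that path 1 would have the lower barrier.

Unless something else is named, barriers are counted from the separated molecules and given in electronic energy, in the gas phase, at ωB97M-V/def2-TZVP//B3LYP-D3(BJ)/def2-SVP. For the two barriers, the blind forecast that path 1 would have the lower barrier does not hold: the barrier in electronic energy above the separated molecules at ωB97M-V/def2-TZVP//B3LYP-D3(BJ)/def2-SVP in the gas phase on path 2, 10.0 kcal/mol, is lower than that on path 1, 12.8 kcal/mol. The blind forecast of 2.0 kcal/mol for the gap by which path 1 would lie below the other, both barriers taken in electronic energy above the separated molecules at ωB97M-V/def2-TZVP//B3LYP-D3(BJ)/def2-SVP in the gas phase, came out 4.8 kcal/mol too large.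

Now we follow each path to its transition state, and we look at the two new bonds on each. The bond orders are of Wiberg's kind, in the IAO basis, at B3LYP-D3(BJ)/def2-SVP. The optimised structure of the first saddle point has lengths of 2.23 Å for C3-C6 and 2.01 Å for O9-C1 at the transition state of path 1. In bond order, C3-C6 stands at 33% of its change in bond order, and O9-C1 stands at 34% of its change in bond order.

Turning to the rival saddle point, the computed geometry has lengths of 2.26 Å for C3-C1 and 2.04 Å for O9-C6 at the transition state of path 2. Here C3-C1 stands at 30% of its change in bond order, and O9-C6 stands at 31% of its change in bond order. How do the two new bonds of path 2 stand against each other? At the transition state of path 2, O9-C6 and C3-C1 are about equally far along.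

We can now put the two saddle points on one scale. The barrier in electronic energy above the separated molecules at ωB97M-V/def2-TZVP//B3LYP-D3(BJ)/def2-SVP in the gas phase of path 1 lies 2.8 kcal/mol above that of path 2. Path 2 is favoured over path 1, of the paths computed.

And where do the saddle points stand along their paths? The transition state is early in both paths.

That leaves the ring products at the end of each path. For these two rings, the reaction energy in electronic energy between the separate, relaxed molecules of the two sides at ωB97M-V/def2-TZVP//B3LYP-D3(BJ)/def2-SVP in the gas phase on path 2, -53.9 kcal/mol, is lower than that on path 1, -47.9 kcal/mol. One more comparison stays with the pair of barriers: the barrier in electronic energy above the separated molecules at B3LYP-D3(BJ)/def2-SVP in the gas phase on path 1, 8.5 kcal/mol, is higher than that on path 2, 5.8 kcal/mol.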